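Question: how does the fragmentation `[H]/N=[CH:8]\[C:4](O)=[C:6](\C)[O:7]C>>[H]/N=[CH:8]\[O:7]C.C[C:6]#[C:4]O` run along its path, where does its transition state lie, and what does it cost?

Start with what the drawn reactant `[H]/N=[CH:8]\[C:4](O)=[C:6](\C)[O:7]C` shows. C8 is the carbon of an imine group and carries one hydrogen. It is joined by a single bond to C4, which bears a hydroxyl group. C4 is doubly bonded to C6, and C6 carries a methyl group and the methoxy oxygen O7. The products are `[H]/N=[CH:8]\[O:7]C` and `C[C:6]#[C:4]O`. To get there, C8-O7 forms, C4-C8 breaks and C6-O7 breaks. The bond C4-C6, drawn double in the reactant, is drawn triple in the second product. The reacting atoms C8, C4, C6 and O7 make up a ring of four atoms at the transition state.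

What would one expect from the structures alone? The forecaster reasoned that a four-centre shift of this kind on a neutral closed-shell molecule lacks a good orbital pathway, so the barrier should be high by the standard of ordinary pericyclic reactions. It thought that the products would lie above the reactant in energy, and it therefore expected a late transition state. On timing, the forecaster judged the imine carbon to be electrophilic, so that O7 could begin to bind there while its old bond loosens. The forecaster argued that the carbon-carbon bond would need to give way only once the new carbon-oxygen bond had delivered electron density. It thus expected C8-O7 to change before C4-C8, and it pictured a path over one transition state that would run in two stages.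

Now the path itself, with two conventions laid down beforehand. Throughout, energies are given in electronic energy at B3LYP-D3(BJ)/def2-SVP in the gas phase, unless something else is named, and a barrier is counted from the minimum at the reactant end of the path. Also, bond orders are Wiberg bond orders in the IAO basis.

The place to look near the start of the stretch is the gap between O7 and C8, beside the two bonds that are to be given up: at 25% of the stretch of the path in which the bonds change the electronic energy at B3LYP-D3(BJ)/def2-SVP in the gas phase is 20.7 kcal/mol above the minimum at the reactant end of the path, with C8-O7 at 2.33 Å (bond order 0.05), C4-C8 at 1.49 Å (0.98), C6-O7 at 1.40 Å (0.96).

Where is the top of the path? In the calculation, the transition state comes at 71% of the stretch of the path in which the bonds change. The climb to it comes out as an 87.3 kcal/mol barrier in electronic energy above the minimum at the reactant end of the path at B3LYP-D3(BJ)/def2-SVP in the gas phase. A single-point energy on the same geometries yields an 89.7 kcal/mol barrier in electronic energy above the minimum at the reactant end of the path at ωB97M-V/def2-TZVP//B3LYP-D3(BJ)/def2-SVP in the gas phase. On the height, the blind forecast of 48.0 kcal/mol for the barrier in electronic energy above the minimum at the reactant end of the path at B3LYP-D3(BJ)/def2-SVP in the gas phase lies 39.3 kcal/mol under the calculated value. The blind forecast that the transition state would be late does not hold: judged by how far the bond changes have come, the transition state is central.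

Which of the two bonds to be given up goes ahead of the other? Of these two, along the path C4-C8 lags behind C6-O7. For the new bond against the carbon-carbon bond, the blind forecast that C8-O7 would change before C4-C8 along the path stays open: the calculation does not settle it. Concerning the number of stages, the forecast that the path would run in two stages does not hold: along the path the bonds change in one stage.

What remains is the far end of the stretch, where the thing to check is how the two fragments stand to each other across the old four-membered arrangement: at 98% of the stretch of the path in which the bonds change the electronic energy at B3LYP-D3(BJ)/def2-SVP in the gas phase is 51.6 kcal/mol above the minimum at the reactant end of the path, with C8-O7 at 1.36 Å (bond order 1.05), C4-C8 at 2.18 Å (0.11), C6-O7 at 2.51 Å (0.01).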